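Question: in which of two orientations can the nitrile oxide `FC(F)(F)[C:6]#[N+:4][O-:7]` add to the alkene `C[C:1](F)=[CH2:8]`, and how high is each barrier?

Start with the drawn structures. In the nitrile oxide, C6 bears a trifluoromethyl group and is triply bonded to N4, which carries the formal positive charge. O7, at the other end, carries the formal negative charge and has no substituent. In the alkene, C1 bears both a methyl group and a fluorine, and C8 is a plain methylene end. The two ends of each partner are unlike, so two ring products are possible.

On the substituted carbon at carbon path, C6-C1 forms and O7-C8 forms, giving `C[C@:1]1(F)[CH2:8][O:7][N:4]=[C:6]1C(F)(F)F`. On the substituted carbon at oxygen path, C6-C8 forms and O7-C1 forms, giving `C[C@]1(F)CC(C(F)(F)F)=NO1`. Each product is a ring of five atoms holding one oxygen and one nitrogen.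

From the structures one would expect the trifluoromethyl group to leave the nitrile oxide short of electrons. The forecaster reasoned that the methyl group and the fluorine would feed electron density into the double bond. It reasoned that the filled orbital of the alkene should interact with the empty orbital of the nitrile oxide. The forecaster thought that the filled orbital would weigh on the methylene end, and that the empty one would weigh on the carbon end of the nitrile oxide. The forecaster also argued that the trifluoromethyl group would get in the way of the carbon bearing two substituents, whereas the bare oxygen should approach it with ease. The forecaster expected that the substituted carbon at oxygen path would have the lower barrier, by a clear gap.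

For all energies, the level is ωB97M-V/def2-TZVP//B3LYP-D3(BJ)/def2-SVP in the gas phase and the energies are given in electronic energy, unless something else is named; a barrier is counted from the separated molecules. On the ranking of the two barriers, the blind forecast that the substituted carbon at oxygen path would have the lower barrier holds: the barrier in electronic energy above the separated molecules at ωB97M-V/def2-TZVP//B3LYP-D3(BJ)/def2-SVP in the gas phase on the substituted carbon at carbon path, 17.4 kcal/mol, is higher than that on the substituted carbon at oxygen path, 12.4 kcal/mol. The blind forecast of 3.5 kcal/mol for the gap by which the substituted carbon at oxygen path would lie below the other, both barriers taken in electronic energy above the separated molecules at ωB97M-V/def2-TZVP//B3LYP-D3(BJ)/def2-SVP in the gas phase, came out 1.5 kcal/mol too small, which counts as a hit.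

Now follow each path to its saddle point, where the reacting atoms form a ring of five atoms. The optimised structure shows C6-C1 at 2.21 Å and O7-C8 at 2.33 Å at the transition state of the substituted carbon at carbon path. Its rival has C6-C8 at 2.20 Å and O7-C1 at 2.58 Å at the transition state of the substituted carbon at oxygen path. For what comes next, the bond orders are of Wiberg's kind, in the IAO basis, at B3LYP-D3(BJ)/def2-SVP. On the progress of the new bonds, the mean share of their change in bond order that the two forming bonds have made at the transition state of the substituted carbon at oxygen path, 22%, is smaller than that at the transition state of the substituted carbon at carbon path, 28%. As for position along the path, the transition state is early in both paths. How evenly do the bonds change? In the calculation, the synchronicity at the transition state of the substituted carbon at oxygen path, 0.70, is smaller than that at the transition state of the substituted carbon at carbon path, 0.91.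

The products differ too: the reaction energy in electronic energy between the separate, relaxed molecules of the two sides at ωB97M-V/def2-TZVP//B3LYP-D3(BJ)/def2-SVP in the gas phase on the substituted carbon at carbon path, -52.4 kcal/mol, is higher than that on the substituted carbon at oxygen path, -63.7 kcal/mol.

Turning to the geometry's own level, the barrier in electronic energy above the separated molecules at B3LYP-D3(BJ)/def2-SVP in the gas phase on the substituted carbon at oxygen path, 7.1 kcal/mol, is lower than that on the substituted carbon at carbon path, 12.6 kcal/mol.

The answer: the barrier in electronic energy above the separated molecules at ωB97M-V/def2-TZVP//B3LYP-D3(BJ)/def2-SVP in the gas phase of the substituted carbon at oxygen path lies 5.0 kcal/mol below that of the substituted carbon at carbon path, and the substituted carbon at oxygen path is favoured over the substituted carbon at carbon path, of the paths computed.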